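The bonds to account for are those of `COC(=O)[C:3]#[N+:7][N-:4]C.C[N:1]=[C:5]=O>>COC(=O)[c:3]1[n:7][n:4](C)[c:5](=O)[n:1]1C`: C3-N1 forms and N4-C5 forms.

As drawn, from left to right, this step is a 1,3-dipolar cycloaddition of a nitrile imine to an isocyanate.

Partner A is `C[N-:4][N+:7]#[C:3]C(=O)OC`, which bears C3, N4 and N7, and partner B is `C[N:1]=[C:5]=O`, which bears N1 and C5.

Partner A has C3 as one end, carrying the ester group and joined by a triple bond to N7, which bears the formal plus charge. Its other end is N4, which bears the formal minus charge and a methyl group. In partner B, N1 carries a methyl group and a double bond to C5, and C5 holds the oxygen. C3-N7 drops to a double bond and N1-C5 drops to a single bond in the product `COC(=O)c1nn(C)c(=O)n1C`, whose ring has five atoms.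

Does anything lie between the two partners and that ring, or does one saddle point lead straight there? The path has a single stage. The saddle point carries a single imaginary frequency of 333i cm-1.

How long are the new bonds there? The optimised structure has lengths of 2.26 Å for C3-N1 and 2.27 Å for N4-C5 at the transition state. At the other end stand C3-N1 measuring 1.39 Å at the product end of the path and N4-C5 measuring 1.39 Å.

How far has each come? The bond orders are of Wiberg's kind, in the IAO basis and the charges are IAO charges, at B3LYP-D3(BJ)/def2-SVP. C3-N1 has made 18% of its change in bond order at the transition state, and N4-C5 has made 17% of its change in bond order. C3-N1 and N4-C5 are about equally far along at the transition state. Where between reactant and product does that put the saddle point? This is an early transition state.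

What has happened meanwhile to the bonds that the partners bring with them? The saddle point shows an N7-N4 bond order of 1.52 at the transition state, a C3-N7 bond order of 1.95 and an N1-C5 bond order of 1.79.

Which atoms have shifted in charge as the ends approach? For the carbon end of partner A the calculation has C3 with a charge of -0.09 e at the reactant end of the path and C3 with a charge of 0.03 e at the transition state. For the nitrogen that meets it there stand N1 with a charge of -0.31 e at the reactant end of the path and N1 with a charge of -0.31 e at the transition state.

How high is the pass? What follows is electronic energy at ωB97M-V/def2-TZVP on geometries from B3LYP-D3(BJ)/def2-SVP in the gas phase, with each barrier counted from the separated molecules, wherever nothing else is named. The climb comes out as a 12.5 kcal/mol barrier at ωB97M-V/def2-TZVP//B3LYP-D3(BJ)/def2-SVP in the gas phase, in electronic energy, above the separated molecules.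

What does it cost to bend each partner into shape, and what comes back once they interact? The 15.7 kcal/mol of electronic energy to distort partner A, the 9.2 kcal/mol of electronic energy to distort partner B and the electronic interaction energy of -16.5 kcal/mol between them add up to the barrier of 8.4 kcal/mol in electronic energy above the separated molecules at B3LYP-D3(BJ)/def2-SVP in the gas phase.

Where does the step end? Once the ring has closed, the calculation arrives at a -85.6 kcal/mol reaction energy at ωB97M-V/def2-TZVP//B3LYP-D3(BJ)/def2-SVP in the gas phase, in electronic energy, between the separate, relaxed molecules of the two sides.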